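In the diene `Cl[C:4]1=[CH:8]C[CH:3]=[CH:9]1` the chloro group sits on C4, and in the diene `C[C:4]1=[CH:8]C[CH:3]=[CH:9]1` the methyl group sits on the same atom. Each diene meets the same aldehyde, `c1coc([CH:5]=[O:2])n1`. Drawn for the chloro member, the step is `Cl[C:4]1=[CH:8]C[CH:3]=[CH:9]1.c1coc([CH:5]=[O:2])n1>>Cl[C:4]1=[CH:9][C@@H:3]2C[C@H:8]1[O:2][C@H:5]2c1ncco1`.

Two bonds form, C3-C5 and C8-O2. C4 takes on neither of them. It stands directly beside C8, the atom that receives the oxygen, and the varied group is therefore one atom away from a new bond.

What should this one group do to the barrier? The forecaster reasoned that the diene would donate electron density into the carbonyl group. The forecaster expected partial positive character over C8, C4 and C9 at the transition state. A methyl group on C4 should raise the donor orbital of the diene and should stabilize that positive character. A chloro group should lower the orbital by inductive withdrawal and should destabilize the charge. The forecaster judged that lone-pair donation from the chlorine would compensate for this only in part. The forecaster concluded that the methyl member would have the lower barrier, and that the internal position of C4 would attenuate the gap.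

Unless something else is named, an energy here is an electronic energy at ωB97M-V/def2-TZVP on geometries from B3LYP-D3(BJ)/def2-SVP in the gas phase and a barrier is counted from the separated molecules. Each member's transition state is the exo one; the endo paths are not compared here. The blind forecast that the methyl member would have the lower barrier holds: the barrier in electronic energy above the separated molecules at ωB97M-V/def2-TZVP//B3LYP-D3(BJ)/def2-SVP in the gas phase for the methyl member, 18.3 kcal/mol, is lower than that for the chloro member, 19.7 kcal/mol. On the size of the gap, the blind forecast of 1.5 kcal/mol for the gap by which the methyl member would lie below the other, both barriers taken in electronic energy above the separated molecules at ωB97M-V/def2-TZVP//B3LYP-D3(BJ)/def2-SVP in the gas phase, came out 0.1 kcal/mol too large, which counts as a hit. In this pair, the barrier in electronic energy above the separated molecules at ωB97M-V/def2-TZVP//B3LYP-D3(BJ)/def2-SVP in the gas phase of the chloro member lies 1.4 kcal/mol above that of the methyl member.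

What do the two transition states look like? C8 stands next to the varied group, and the bond to ask about next is C8-O2. The optimised structures have a C8-O2 distance of 1.95 Å at the transition state of the chloro member and a C8-O2 distance of 1.98 Å at the transition state of the methyl member.

What of the other new bond, at the opposite end of the diene, and of the atoms that carry the new bonds? By bond order is meant the Wiberg bond order in the IAO basis, by charge the IAO charge, at B3LYP-D3(BJ)/def2-SVP. The two members are about the same in the C3-C5 distance, the charge on C3, the charge on C8, the charge on C5 and the charge on O2, all at the transition state.

How far along the path do the two saddle points stand? In the calculation, the transition state is central in both members.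

Where does the step end? The products are `ClC1=C[C@@H]2C[C@H]1O[C@H]2c1ncco1` and `CC1=C[C@@H]2C[C@H]1O[C@H]2c1ncco1`, and for these two the reaction energy in electronic energy between the separate, relaxed molecules of the two sides at ωB97M-V/def2-TZVP//B3LYP-D3(BJ)/def2-SVP in the gas phase for the methyl member, -13.9 kcal/mol, and that for the chloro member, -13.0 kcal/mol, are about the same.

Beside all this stands the geometry calculation, where the barrier in electronic energy above the separated molecules at B3LYP-D3(BJ)/def2-SVP in the gas phase for the methyl member, 15.0 kcal/mol, is lower than that for the chloro member, 16.4 kcal/mol.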